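`C=C[N:7]=[N+:5]=[N-:1].FC(F)(F)OC[C:6]#[CH:8]>>C=C[n:7]1[n:5][n:1][c:6](COC(F)(F)F)[cH:8]1`

`C=C[N:7]=[N+:5]=[N-:1].C1COC(C[C:6]#[CH:8])O1>>C=C[n:7]1[n:5][n:1][c:6](CC2OCCO2)[cH:8]1`

Each of the two reactions drawn here, read from left to right, is a 1,3-dipolar cycloaddition of an azide to an alkyne.

In both reactions the azide partner is the same molecule, vinyl azide: a vinyl group on N7, then N5 in the middle of the azide chain and N1 at its end. Both alkynes are terminal: C8 carries the hydrogen, and C6 carries a methylene group. Two bonds form, N7-C8 and N1-C6, and these close the ring. As drawn, no bond breaks and no atom leaves, so each product holds every atom of its two partners.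

The one change lies on that methylene. In the trifluoromethoxy member it bears the trifluoromethoxy group, joined through its oxygen. In the 1,3-dioxolan-2-yl member it bears a five-membered ring with two oxygens, joined through the ring carbon that stands between them. In each member the changed group sits one atom away from C6, with the methylene between them, and neither reacting carbon bears it directly.

Each product is a triazole, a five-membered ring with three nitrogens and two carbons. Around that ring run N7, N5, N1, C6 and C8, with the vinyl group on N7, the hydrogen on C8, and the methylene with its group on C6.

All barriers here are electronic energies in the gas phase; the geometries come from B3LYP-D3(BJ)/def2-SVP for both levels; gaps of 1.0 kcal/mol or less are left uncalled; the zero of both barriers is the separated molecules.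

At B3LYP-D3(BJ)/def2-SVP, the trifluoromethoxy member has a barrier of 12.2 kcal/mol and the 1,3-dioxolan-2-yl member one of 14.9 kcal/mol; the trifluoromethoxy member's is the lower by 2.7 kcal/mol.

The trifluoromethoxy member comes to a barrier of 18.4 kcal/mol at ωB97M-V/def2-TZVP, the 1,3-dioxolan-2-yl member to one of 21.0 kcal/mol: the trifluoromethoxy member has the lower barrier, by 2.6 kcal/mol.

Going from B3LYP-D3(BJ)/def2-SVP to ωB97M-V/def2-TZVP, the barrier of the trifluoromethoxy member moves by +6.2 kcal/mol, that of the 1,3-dioxolan-2-yl member by +6.1 kcal/mol; taken as the 1,3-dioxolan-2-yl member's barrier less the trifluoromethoxy member's, the gap is +2.7 kcal/mol at B3LYP-D3(BJ)/def2-SVP and +2.6 kcal/mol at ωB97M-V/def2-TZVP, a move of 0.1 kcal/mol.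

Taking the counted pairs of the class together, 697 pairs of 504 reactions, the sizes of the moves have these medians: 6.0 kcal/mol for a barrier, 0.3 kcal/mol for a gap; for eight of ten gaps the move is 0.7 kcal/mol or less; of the 370 pairs whose gap is called at B3LYP-D3(BJ)/def2-SVP, the order at ωB97M-V/def2-TZVP is the same in 315, the reverse in 1 and too close to call in 54; this pair is one of those counted.

Turning to a further pair of the class, what the gap is at B3LYP-D3(BJ)/def2-SVP serves as the estimate at ωB97M-V/def2-TZVP, and eight of ten stay within 0.7 kcal/mol of that; against a gap's 0.3 kcal/mol, a barrier's own median move is 6.0 kcal/mol: twice as much or more; none of these numbers says how accurate either level is.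

Here the gap moves by 0.1 kcal/mol, which is within the allowance of 0.7 kcal/mol; the order of the two holds, with the trifluoromethoxy member the lower at B3LYP-D3(BJ)/def2-SVP as at ωB97M-V/def2-TZVP.

How often such an estimate holds was counted on some computed cases of the class; for further cases it may hold less often.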